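Look at the drawing with me, class: `[O:6]([C:5](C)=[O:4])[C@:9]12O[C@@H](/C=C/C=C\C)C(C)(C)[C@@H](O)[C@H:1]1OC([C@H]2CC)=O>>[C:9]12[C@H](CC)C(=O)O[C:1]=1[C@H](O)C(C)(C)[C@@H](O2)/C=C/C=C\C.[C:5]([OH:4])(=[O:6])C`. C9 carries the acetate through O6, and it also carries the ring ether oxygen. In that acetate, C5 bears O6 and the carbonyl oxygen O4. The neighbour C1 carries H1 and the acyloxy oxygen of the lactone ring. The other ring neighbour of C9 is the carbon with the ethyl group, and that carbon sits next to the lactone carbonyl.

In kind, the step is a loss of acetic acid from an acetate.

Which bonds have to change? Compare the two sides and you see that O4-H1 forms, while C9-O6 and C1-H1 break. C9-C1 becomes double, C5-O4 turns into a single bond, and O6-C5 turns into a double bond.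

What would you expect from the structures alone? The forecaster reasoned that the ring ether oxygen would stabilise a growing positive charge on C9. It reasoned that the leaving acetate would take up the negative charge. The forecaster expected a strongly polar transition state, with carbon-oxygen cleavage ahead of proton transfer. The C9-O6 bond should be stretched accordingly, and H1 should stand in mid-transfer between C1 and O4. The forecaster expected this stabilisation to bring the barrier below that of a simple acetate. It argued that the lactone carbonyl and the acyloxy oxygen would pull electron density from the cationic centre. In the forecaster's view the ion-pair character would find no support in the gas phase.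

Now set the pictures side by side. The reactant has C1-H1 at 1.08 Å at the path's start and C9-O6 measuring 1.47 Å at the reactant end. The saddle point shows 1.31 Å for O4-H1 and 2.53 Å for C9-O6 and 1.31 Å for C1-H1. In the acetic acid product you find O4-H1 of length 0.98 Å at the path's end.

As to the forming bond, the blind forecast of 1.30 Å for O4-H1 in the transition structure is 0.01 Å shorter than the calculated value. The guess of 2.30 Å for C9-O6 is 0.23 Å shorter than the calculated value.

How do the bond orders look at that saddle point? The bond orders are Wiberg values, taken from GFN2-xTB. On the transferring hydrogen you read a C1-H1 bond order of 0.48 at the saddle point and an O4-H1 bond order of 0.38. The leaving oxygen keeps a C9-O6 bond order of 0.04. Inside the acetate you find a C5-O4 bond order of 1.32 and an O6-C5 bond order of 1.60. Between the two ring carbons stands a C9-C1 bond order of 1.25.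

How high is the barrier? Gas-phase free energy (low modes treated after Grimme, at 298 K and 1 atm) is meant, counted from the minimum at the start of the path. Both energies and geometries stem from OrbMol v2, which is a neural network potential. The potential imitates ωB97M-V/def2-TZVPD. A small network taught on like steps at the potential's target DFT level adjusted the electronic energies and left the geometries unchanged. For this step the computation finds a barrier that comes to 30.7 kcal/mol. The blind forecast of 33.0 kcal/mol for the barrier lies 2.3 kcal/mol over the calculated value. The barrier comes from one initial conformer.

And what of the products? Here you get an energy of reaction of 4.7 kcal/mol from one end of the path to the other, with the products still together as one complex. The correction enters the electronic energy only, and the thermal terms are the potential's own.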